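Look at the labels in `[CH:2]#[N+:7][CH2-:4].O=C(C1CC1)[CH:9]=[CH2:3]>>O=C(C1CC1)[C@@H:9]1[CH2:4][N:7]=[CH:2][CH2:3]1`: which bonds have to be made, and does any bond have to break? The step drawn here, read from left to right, is a 1,3-dipolar cycloaddition of a nitrile ylide to an alkene.

Two bonds have to be made, C2-C3 and C4-C9. Does anything have to break outright? Nothing does: every pair of atoms joined in the reactants is still joined in the product. C3-C9 drops to a single bond.

Now the molecules. On the left you have the nitrile ylide, a chain of three heavy atoms. C2 carries one hydrogen and is tied to N7 by a triple bond, and N7 bears the formal positive charge. On its other side N7 has a single bond to C4, a methylene carbon with the formal negative charge. The two ends of the chain are C2 and C4, with N7 between them.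

The partner is a ketone. Its carbonyl carbon bears a cyclopropyl group, a three-membered ring, and a vinyl group. In that vinyl group, C9 is the inner carbon, attached to the carbonyl carbon and carrying one hydrogen. C3 is the outer carbon, a methylene end.

Which end meets which? The labels tell you: the ylide's hydrogen-bearing end C2 bonds to the methylene end C3, and the ylide's methylene end C4 bonds to C9.

What is new in the product? A five-membered ring of four carbons and one nitrogen, closed by C2-C3 and C4-C9. The ring holds a carbon-nitrogen double bond where the ylide had a triple bond, and the formal charges of the ylide are gone. C9 bears the ketone group, one hydrogen and its two ring neighbours, and it is a stereocentre as drawn.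

The geometries come from B3LYP-D3(BJ)/def2-SVP; the barriers, electronic energies in the gas phase, count from the complex of the two partners. At B3LYP-D3(BJ)/def2-SVP the saddle point lies 3.9 kcal/mol below the separated molecules and above the complex to which they first bind, 5.8 kcal/mol below them: the barriers here count from that complex. One caution: in a basis of this size each partner borrows the other's basis functions once the two are close, which lowers the complex and the transition state by a few kcal/mol against the separated molecules (basis-set superposition). From B3LYP-D3(BJ)/def2-SVP to B3LYP-D3(BJ)/def2-TZVP this step's barrier goes from 1.9 kcal/mol to 2.2 kcal/mol: by +0.3 kcal/mol. In its class, 193 steps computed alike, the same change comes to +0.3 kcal/mol in the median and to between -0.3 kcal/mol and +0.7 kcal/mol in eight of ten: this step lies inside that span. A small median move, +0.3 kcal/mol: what counts on a next step of this class computed alike is the allowance, 0.6 kcal/mol around the barrier at B3LYP-D3(BJ)/def2-SVP with the median added: it held in eight of ten or more of these steps. For this step too the sum came within the allowance: 2.2 kcal/mol, 0.0 kcal/mol from its barrier at B3LYP-D3(BJ)/def2-TZVP; with nothing added the two barriers lie 0.3 kcal/mol apart; this step is one of the 193 steps counted.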